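The ring of atoms in which the bonds change can be read from the reaction as drawn: `C/[CH:2]=[CH:1]/[CH:6]=[CH2:7].C[C:8]#[C:4]C#N>>C[C@@H:2]1[CH:1]=[CH:6][CH2:7][C:4](C#N)=[C:8]1C`. At the saddle point C7, C6, C1, C2, C8 and C4 are the reacting atoms, and they form a ring of six atoms.

The step drawn here, read from left to right, is a Diels-Alder reaction with an alkyne as the dienophile.

Which bonds have to change? Two bonds form, C7-C4 and C2-C8. C7 is the methylene end of the diene, and C2, at its other end, carries a methyl group. C4 is the alkyne carbon with the cyano group, and C8 is the alkyne carbon with the methyl group. Within the diene, C7-C6 drops to a single bond, C1-C2 drops to a single bond, and C6-C1 rises to a double bond. C4-C8 is drawn triple in the alkyne and double in the product.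

Where do the geometries come from? The saddle point and the minima on both sides were optimised at B3LYP-D3(BJ)/def2-SVP. Each other level is a single point on those geometries.

How high is the barrier at the geometry's own level, and what is the reaction energy there? Unless something else is named, barriers are counted from the separated molecules and given in electronic energy, in the gas phase, at B3LYP-D3(BJ)/def2-SVP. The calculation finds an 18.7 kcal/mol barrier above the separated molecules, in electronic energy at B3LYP-D3(BJ)/def2-SVP in the gas phase for this step. The step as a whole comes with a -59.9 kcal/mol reaction energy between the separate, relaxed molecules of the two sides, in electronic energy at B3LYP-D3(BJ)/def2-SVP in the gas phase.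

What becomes of these two numbers when the basis set is exchanged and the functional stays? The next single point yields a 17.7 kcal/mol barrier above the separated molecules, in electronic energy at B3LYP-D3(BJ)/6-31G(d)//B3LYP-D3(BJ)/def2-SVP in the gas phase. For the whole step it yields a -60.7 kcal/mol reaction energy between the separate, relaxed molecules of the two sides, in electronic energy at B3LYP-D3(BJ)/6-31G(d)//B3LYP-D3(BJ)/def2-SVP in the gas phase.

And with a different functional and a different basis set? The last single point stands on the same geometries. What barrier does it give, and how large is its shift against the geometry's own level? Here the step shows a 24.8 kcal/mol barrier above the separated molecules, in electronic energy at ωB97X-D/def2-TZVP//B3LYP-D3(BJ)/def2-SVP in the gas phase. Between the two ends of the step stands a -61.1 kcal/mol reaction energy between the separate, relaxed molecules of the two sides, in electronic energy at ωB97X-D/def2-TZVP//B3LYP-D3(BJ)/def2-SVP in the gas phase. With B3LYP-D3(BJ)/def2-SVP as the reference, ωB97X-D/def2-TZVP//B3LYP-D3(BJ)/def2-SVP gives a barrier, counted from the separated molecules, that is 6.1 kcal/mol higher, in electronic energy in the gas phase.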